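Bonds to track in `CC[C@@:9]1(C(C)(C)C)[CH2:2][C:3](=O)[O:1]1>>CC[C:9](C(C)(C)C)=[O:1].O=[C:3]=[CH2:2]`: C2-C9 and O1-C3 break, C2-C3 rises to a double bond, and C9-O1 rises to a double bond. Reading the left side, `CC[C@@:9]1(C(C)(C)C)[CH2:2][C:3](=O)[O:1]1` has a four-membered ring of O1, C3, C2 and C9. C3 carries the carbonyl oxygen outside the ring, C2 is the ring methylene, and C9 bears an ethyl group and a tert-butyl group. Cutting the ring across the two breaking bonds leaves two molecules: C9 and O1 end up in `CCC(=O)C(C)(C)C`, C2 and C3 in `C=C=O`.

The step drawn here, read from left to right, is a [2+2] cycloreversion of a beta-lactone to a ketene and a carbonyl compound.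

Note for later, on where the structures come from. The saddle point and the minima on both sides were optimised at B3LYP-D3(BJ)/def2-SVP. Every other level in these notes is a single point on those geometries: M06-2X/def2-TZVP, then PBE0-D3(BJ)/def2-SVP.

What I want to pin down for this one saddle point: what does leaving the geometry's own level do to the barrier, and by how much, for each of the two other levels? What is the barrier at each level, written out in full? And what is the energy of the whole step?

The level is B3LYP-D3(BJ)/def2-SVP in the gas phase and the energies are given in electronic energy, unless something else is named; a barrier is counted from the reactant at its lowest located minimum.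

Shifts come ahead of the barriers themselves in these notes. Start with the level that changes both functional and basis set. Set against B3LYP-D3(BJ)/def2-SVP, M06-2X/def2-TZVP//B3LYP-D3(BJ)/def2-SVP raises the barrier, counted from the reactant at its lowest located minimum, by 3.7 kcal/mol, both in electronic energy in the gas phase. Next is the level that keeps the basis set of the geometry and swaps the functional. Set against B3LYP-D3(BJ)/def2-SVP, PBE0-D3(BJ)/def2-SVP//B3LYP-D3(BJ)/def2-SVP raises the barrier, counted from the reactant at its lowest located minimum, by 5.8 kcal/mol, both in electronic energy in the gas phase.

Now the barriers, in the same order of levels, opening with the geometry's own level. The step has a 51.3 kcal/mol barrier in electronic energy above the reactant at its lowest located minimum at B3LYP-D3(BJ)/def2-SVP in the gas phase. The first single point gives a 55.1 kcal/mol barrier in electronic energy above the reactant at its lowest located minimum at M06-2X/def2-TZVP//B3LYP-D3(BJ)/def2-SVP in the gas phase. The second single point gives a 57.2 kcal/mol barrier in electronic energy above the reactant at its lowest located minimum at PBE0-D3(BJ)/def2-SVP//B3LYP-D3(BJ)/def2-SVP in the gas phase.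

Last item: the energy of the whole step, with `CC[C@@]1(C(C)(C)C)CC(=O)O1` on the left and `CCC(=O)C(C)(C)C` and `C=C=O` on the right. At the geometry's own level the step has a 26.5 kcal/mol reaction energy in electronic energy between the separate, relaxed molecules of the two sides at B3LYP-D3(BJ)/def2-SVP in the gas phase. The first single point gives a 25.6 kcal/mol reaction energy in electronic energy between the separate, relaxed molecules of the two sides at M06-2X/def2-TZVP//B3LYP-D3(BJ)/def2-SVP in the gas phase. The second single point gives a 34.4 kcal/mol reaction energy in electronic energy between the separate, relaxed molecules of the two sides at PBE0-D3(BJ)/def2-SVP//B3LYP-D3(BJ)/def2-SVP in the gas phase.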